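`CCOC(=O)[C:3]1=[CH:4][CH2:8][S:7](=O)(=O)[C@@H:6]1C`

Start with the reactant, and read it with me before any energy comes in. You see a ring of five atoms: C3, C4, C8, S7 and C6. The ethyl ester group sits on C3, and C3 carries the ring's double bond to C4. Next to C3 stands C6, which bears a methyl group and a hydrogen. C8 is a methylene. S7 holds two oxygens and is bonded to both C6 and C8. Here is the step as drawn: `CCOC(=O)[C:3]1=[CH:4][CH2:8][S:7](=O)(=O)[C@@H:6]1C>>CCOC(=O)/[C:3]([CH:4]=[CH2:8])=[CH:6]\C.O=[S:7]=O`. As drawn, from left to right, this step is a cheletropic loss of sulfur dioxide from a 3-sulfolene to a diene.

What has to change? You can read that off the two sides. C8-S7 breaks. C6-S7 breaks. C4-C3 drops to a single bond. C3-C6 rises to a double bond, and so does C8-C4. Two questions are open: how high is the saddle point of this step, and how far does that number differ from level to level? The saddle point and the minima on both sides were optimised at B3LYP-D3(BJ)/def2-SVP, and every other level you meet below is a single point on those geometries.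

For what comes next, the level is B3LYP-D3(BJ)/def2-SVP in the gas phase and the energies are given in electronic energy, unless something else is named; a barrier is counted from the reactant at its lowest located minimum. The calculation gives a barrier of 20.8 kcal/mol in electronic energy above the reactant at its lowest located minimum at B3LYP-D3(BJ)/def2-SVP in the gas phase. For the two sides of the step, it has a reaction energy of 12.8 kcal/mol in electronic energy between the separate, relaxed molecules of the two sides at B3LYP-D3(BJ)/def2-SVP in the gas phase.

Now keep the functional and change the basis set. What comes out? You get a barrier of 23.9 kcal/mol in electronic energy above the reactant at its lowest located minimum at B3LYP-D3(BJ)/6-31G(d)//B3LYP-D3(BJ)/def2-SVP in the gas phase. In electronic energy in the gas phase, the change from B3LYP-D3(BJ)/def2-SVP to B3LYP-D3(BJ)/6-31G(d)//B3LYP-D3(BJ)/def2-SVP raises the barrier, counted from the reactant at its lowest located minimum, by 3.1 kcal/mol. The two sides stand at a reaction energy of 16.3 kcal/mol in electronic energy between the separate, relaxed molecules of the two sides at B3LYP-D3(BJ)/6-31G(d)//B3LYP-D3(BJ)/def2-SVP in the gas phase.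

Take a third basis set with that same functional. This time the saddle point gives a barrier of 25.5 kcal/mol in electronic energy above the reactant at its lowest located minimum at B3LYP-D3(BJ)/def2-TZVP//B3LYP-D3(BJ)/def2-SVP in the gas phase. In electronic energy in the gas phase, the change from B3LYP-D3(BJ)/def2-SVP to B3LYP-D3(BJ)/def2-TZVP//B3LYP-D3(BJ)/def2-SVP raises the barrier, counted from the reactant at its lowest located minimum, by 4.7 kcal/mol. The two sides now come to a reaction energy of 17.0 kcal/mol in electronic energy between the separate, relaxed molecules of the two sides at B3LYP-D3(BJ)/def2-TZVP//B3LYP-D3(BJ)/def2-SVP in the gas phase.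

And if you hold that basis set and change the functional? Single points on those same geometries yield a barrier of 32.8 kcal/mol in electronic energy above the reactant at its lowest located minimum at PBE0-D3(BJ)/def2-TZVP//B3LYP-D3(BJ)/def2-SVP in the gas phase. For the two sides, you read a reaction energy of 28.7 kcal/mol in electronic energy between the separate, relaxed molecules of the two sides at PBE0-D3(BJ)/def2-TZVP//B3LYP-D3(BJ)/def2-SVP in the gas phase. In electronic energy in the gas phase, the change from B3LYP-D3(BJ)/def2-SVP to PBE0-D3(BJ)/def2-TZVP//B3LYP-D3(BJ)/def2-SVP raises the barrier, counted from the reactant at its lowest located minimum, by 12.0 kcal/mol.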